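`c1ccc([N+:1](=[CH2:2])[O-:9])cc1.[CH:7]#[CH:5]`

One position changes in this series, the group on N1, and four groups are tried there: phenyl, ethyl, cyclopropyl and (methoxycarbonyl)methyl. What has to be established is what stays fixed and what really differs. The phenyl member, as drawn, is `c1ccc([N+:1](=[CH2:2])[O-:9])cc1.[CH:7]#[CH:5]>>c1ccc([N:1]2[CH2:2][CH:7]=[CH:5][O:9]2)cc1`. Its two reactants are `[CH2:2]=[N+:1]([O-:9])c1ccccc1` and `[CH:7]#[CH:5]`, and the second of these is the same molecule in all four members. Two bonds form in every member: C2-C7 and O9-C5. C2-N1 drops to a single bond, and C7-C5 is drawn triple in the reactant and double in the product. The product holds a ring of five atoms: N1, C2, C7, C5 and O9. At the transition state, the reacting atoms form a ring of five atoms as well.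

Where does the variation sit? On N1 itself, one of the reacting atoms and a member of the new ring. The remaining reactants are `[CH2:2]=[N+:1]([O-:9])CC`, `[CH2:2]=[N+:1]([O-:9])C1CC1` and `[CH2:2]=[N+:1]([O-:9])CC(=O)OC`. As drawn, the members fall into two pairs. In the phenyl and cyclopropyl members, N1 carries a carbon that belongs to a ring, of six atoms in the phenyl group and three in the cyclopropyl group. In the ethyl and (methoxycarbonyl)methyl members, N1 carries a methylene carbon, which bears a methyl group in the ethyl member and an ester group in the (methoxycarbonyl)methyl member. The atoms that take up the new bonds are the same throughout: C2, C7, C5 and O9.

Does the ranking of the barriers keep these two pairs apart? Any comparison needs a common footing: unless something else is named, barriers are counted from the separated molecules and given in electronic energy, in the gas phase, at ωB97M-V/def2-TZVP//B3LYP-D3(BJ)/def2-SVP. How high, then, is each barrier? In rising order of the barrier in electronic energy above the separated molecules at ωB97M-V/def2-TZVP//B3LYP-D3(BJ)/def2-SVP in the gas phase: the phenyl member, 10.2 kcal/mol; the (methoxycarbonyl)methyl member, 11.3 kcal/mol; the ethyl member, 13.5 kcal/mol, and the cyclopropyl member, 13.8 kcal/mol, about the same. The series spans a range of 3.6 kcal/mol between the lowest and the highest value of the barrier in electronic energy above the separated molecules at ωB97M-V/def2-TZVP//B3LYP-D3(BJ)/def2-SVP in the gas phase in the series.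

A ranking alone leaves open what changes along with it, and only one quantity can be tested at a time. The obvious candidate is the energy difference between the two sides of the reaction. In rising order of the reaction energy in electronic energy between the separate, relaxed molecules of the two sides at ωB97M-V/def2-TZVP//B3LYP-D3(BJ)/def2-SVP in the gas phase: the phenyl member, -53.9 kcal/mol, and the (methoxycarbonyl)methyl member, -53.5 kcal/mol, about the same; the cyclopropyl member, -51.6 kcal/mol, and the ethyl member, -51.1 kcal/mol, about the same. Does the reaction energy go along with the barrier in this series? Among the four members, in every pair that differs in both, the lower barrier in electronic energy above the separated molecules at ωB97M-V/def2-TZVP//B3LYP-D3(BJ)/def2-SVP in the gas phase goes with the lower reaction energy between the separate, relaxed molecules of the two sides; in one further pair the barrier differs though the reaction energy does not.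

Now the saddle points themselves. How far have the new bonds come there? By bond order is meant the Wiberg bond order in the IAO basis, at B3LYP-D3(BJ)/def2-SVP. The transition state is early in all four members. A position on the path still leaves each new bond unmeasured. The members with a ring on N1 come next. C2-C7 stands at 32% of its change in bond order at the transition state of the phenyl member, and O9-C5 stands at 24% of its change in bond order. In the same way, C2-C7 stands at 37% of its change in bond order at the transition state of the cyclopropyl member, and O9-C5 stands at 27% of its change in bond order. The members with a methylene carbon on N1 remain. C2-C7 stands at 35% of its change in bond order at the transition state of the ethyl member, and O9-C5 stands at 28% of its change in bond order. Likewise, C2-C7 stands at 34% of its change in bond order at the transition state of the (methoxycarbonyl)methyl member, and O9-C5 stands at 27% of its change in bond order.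

One plain geometric measure is still missing. The optimised structures show a C2-C7 distance of 2.21 Å at the transition state of the phenyl member and a C2-C7 distance of 2.20 Å at the transition state of the (methoxycarbonyl)methyl member. The remaining two show a C2-C7 distance of 2.17 Å at the transition state of the ethyl member and a C2-C7 distance of 2.15 Å at the transition state of the cyclopropyl member. Does the C2-C7 distance at the transition state go along with the barrier?

Among the four members, in every pair that differs in both, the lower barrier in electronic energy above the separated molecules at ωB97M-V/def2-TZVP//B3LYP-D3(BJ)/def2-SVP in the gas phase goes with the longer C2-C7 distance at the transition state; in two further pairs the barrier differs though that distance does not.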